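`CS[C:8](=[S:7])[O:3][c:4]1ccc(F)cc1>>CS[C:8]([S:7][c:4]1ccc(F)cc1)=[O:3]`

`CS[C:8](=[S:7])[O:3][c:4]1ccccc1>>CS[C:8]([S:7][c:4]1ccccc1)=[O:3]`

The two reactions drawn here belong to one class: read from left to right, each is a 1,3 shift of an aryl group from oxygen to sulfur in O-aryl thiono compounds.

One change separates the two structures: the fluoro member carries a fluorine atom on the ring where the hydrogen member carries a hydrogen atom. That fluorine touches no reacting atom. It stands on the ring carbon para to C4, three ring bonds from C4, with two ring carbons between them. Apart from this, both starting molecules are built alike. A central carbon, C8, holds a methylthio group, a double bond to the sulfur S7 and a single bond to the oxygen O3, and O3 is joined to the aromatic ring at C4. In both reactions the ring moves from oxygen to sulfur. The new bond is C4-S7, and the bond that is lost is C4-O3. O3 and S7 both stay on C8: O3-C8 rises to a double bond, and C8-S7 drops to a single bond. The methylthio group stays where it is. Each product has C8 as a carbonyl carbon between two sulfur atoms, one bearing the methyl group and S7 bearing the ring. That ring is para-fluorophenyl in the fluoro member and phenyl in the hydrogen member.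

The level and the medium stay the same throughout: B3LYP-D3(BJ)/def2-SVP, in the gas phase; for either member a barrier is the height above the reactant at its lowest located minimum; at 1.0 kcal/mol or less a gap counts as too close to call; both kinds of energy rest on the geometries computed at B3LYP-D3(BJ)/def2-SVP, and the harmonic frequencies are computed there too; a free energy here means 298.15 K and an ideal gas at 1 atm for every molecule.

In electronic energy the calculation gives 41.3 kcal/mol for the fluoro member and 40.4 kcal/mol for the hydrogen member; the gap, 0.9 kcal/mol, is too close to call.

The fluoro member's barrier stands at 40.6 kcal/mol and the hydrogen member's at 39.5 kcal/mol in free energy, a gap of 1.1 kcal/mol with the hydrogen member as the lower.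

The change from electronic energy to free energy moves the fluoro member's barrier by -0.7 kcal/mol and the hydrogen member's by -0.9 kcal/mol; the gap, the hydrogen member's barrier less the fluoro member's, goes from -0.9 kcal/mol to -1.1 kcal/mol: a move of 0.2 kcal/mol.

Taking the counted pairs of the class together, 177 pairs of 162 reactions, a barrier's move has a median size of 1.4 kcal/mol, a gap's move one of 0.3 kcal/mol, and eight of ten gaps move by no more than 0.6 kcal/mol; the order that is called in electronic energy, in 48 pairs, stands in free energy in 34, is turned round in none and is too close to call in 14; this pair is one of those counted.

Turning to a further pair of the class, the gap in electronic energy carries over to free energy as it is, within 0.6 kcal/mol in eight cases of ten; the barriers themselves move at least twice as far: 1.4 kcal/mol in the median against 0.3 kcal/mol; what is counted is what the change of the kind of energy does to a pair's gap, not the error of the harmonic treatment.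

Worked on this pair: a move of 0.2 kcal/mol, within the allowance of 0.6 kcal/mol; and an order that cannot be called in electronic energy is called in free energy: the lower barrier is the hydrogen member's.

How often such an estimate holds was counted on some computed cases of the class; for further cases it may hold less often.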